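At the reactant end of the path stand the two partners, `CC(C)(C)C=[N+]=[N-]` and `C#Cc1ccncc1`, and the step to follow is `CC(C)(C)[CH:1]=[N+:9]=[N-:8].c1cc([C:5]#[CH:4])ccn1>>CC(C)(C)[C@@H:1]1[N:9]=[N:8][C:5](c2ccncc2)=[CH:4]1`. The step drawn here, read from left to right, is a 1,3-dipolar cycloaddition of a diazo compound to an alkyne. The diazo compound carries its reacting atoms in a chain: C1 bears a hydrogen and the tert-butyl group and is joined to N9, and N9 is joined to the terminal N8. N9 has the formal positive charge and N8 the formal negative charge. The alkyne has the triple bond C4-C5. C4 bears a hydrogen, and C5 bears the pyridine ring at the carbon opposite the ring nitrogen. Two bonds form in this step: C1-C4 joins the carbon of the diazo compound to the hydrogen-bearing end of the alkyne, and N8-C5 joins the terminal nitrogen to the ring-bearing end. The product `CC(C)(C)[C@H:1]1[CH:4]=[C:5](c2ccncc2)[N:8]=[N:9]1` contains a ring of five atoms, running C1, N9, N8, C5, C4 and back to C1. In that ring C1 is a saturated carbon with its hydrogen and tert-butyl group, N9 and N8 are linked by a double bond, and C5 and C4 are linked by a double bond. C1-N9 drops to a single bond. The product carries no formal charges, and the pyridine ring stays on C5. Two matters are open for the path: the place of the transition state, and the order in which the new bonds change.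

Bond orders are Wiberg bond orders in the IAO basis and charges are IAO charges. What follows is electronic energy at B3LYP-D3(BJ)/def2-SVP in the gas phase, with each barrier counted from the complex of the two partners, wherever nothing else is named. The atoms to look at are C1 with C4 and N8 with C5: the point at 2% of the stretch of the path in which the bonds change has an electronic energy at B3LYP-D3(BJ)/def2-SVP in the gas phase of 9.4 kcal/mol above the complex of the two partners, with 2.58 Å for C1-C4 (bond order 0.08), 2.79 Å for N8-C5 (0.04). Where does the transition state lie? The transition state comes at 29% of the stretch of the path in which the bonds change. The saddle point stands at a barrier of 15.0 kcal/mol above the complex of the two partners, in electronic energy at B3LYP-D3(BJ)/def2-SVP in the gas phase. Beside it, the calculation gives a barrier of 17.5 kcal/mol above the complex of the two partners, in electronic energy at ωB97M-V/def2-TZVP//B3LYP-D3(BJ)/def2-SVP in the gas phase. Judged by how far the bond changes have come at the transition state, 24% on average (under 40% early, over 60% late), the transition state is early; the per cent of the stretch says where it lies on the way, which is another measure. Do C1-C4 and N8-C5 change together or one after the other? Along the path C1-C4 changes before N8-C5. In figures, C1-C4 reaches half of its change at 39% of the stretch of the path in which the bonds change, and N8-C5 reaches half of its change at 64% of that stretch. The path runs in one stage. Attention then returns to C1-C4 and N8-C5: the point at 76% of the stretch of the path in which the bonds change has an electronic energy at B3LYP-D3(BJ)/def2-SVP in the gas phase of 17.4 kcal/mol below the complex of the two partners, with 1.59 Å for C1-C4 (bond order 0.95), 1.94 Å for N8-C5 (0.67). The path goes on beyond the point at 76% of that stretch: the energy there is still 34.3 kcal/mol above the minimum at the product end of the path. The step has a reaction energy that comes to -51.7 kcal/mol between the minima at the two ends of the path, in electronic energy at B3LYP-D3(BJ)/def2-SVP in the gas phase.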